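Read the two molecules as drawn. Partner A is `[CH2:7]=[N+:3]([O-:6])CC`, which bears N3, O6 and C7, and partner B is `[CH2:2]=[CH:5]CC#N`, which bears C2 and C5. In `CC[N+:3](=[CH2:7])[O-:6]` the nitrogen N3 carries a formal positive charge, an ethyl group, a negatively charged oxygen O6 and a double bond to the methylene carbon C7. In `N#CC[CH:5]=[CH2:2]` the carbon C2 is the unsubstituted end of the double bond, and C5 bears a cyanomethyl group.

Which bonds have to change to reach `CC[N:3]1[CH2:7][CH2:2][C@H:5](CC#N)[O:6]1`? C7-C2 forms and O6-C5 forms, so a ring closes. C7-N3 drops to a single bond, and C2-C5 drops to a single bond. The reacting atoms form a ring of five atoms at the transition state, and the path followed is the exo one.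

What would one expect of the two new bonds? The forecaster reasoned that both carbons of the carbon-carbon contact are open and carry the largest orbital coefficients. It reasoned that this bond should therefore be somewhat more advanced than the oxygen-carbon bond. The oxygen-carbon contact was expected to stay the longer of the two at the saddle point. For the barrier, the forecaster reasoned that two molecules must be brought together, and it thought the cyanomethyl group would help slightly.

How long are the new bonds at the saddle point? The optimised structure has lengths of 2.15 Å for C7-C2 and 2.13 Å for O6-C5 at the transition state. For the carbon-carbon contact, the forecast of 2.20 Å for C7-C2 came out 0.05 Å too long, which counts as a hit. The forecast of 2.32 Å for O6-C5 came out 0.19 Å too long.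

How far has each bond come? Here by bond order is meant the Wiberg bond order in the IAO basis, by charge the IAO charge, at B3LYP-D3(BJ)/def2-SVP. In these terms C7-C2 stands at 42% of its change in bond order at the transition state, and O6-C5 stands at 35% of its change in bond order. On the question of which bond is further, the blind forecast that C7-C2 would be further along than O6-C5 at the transition state has the numbers leaning in its favour: they put C7-C2 ahead, though not by enough on every measure for a firm call. As for the place of the saddle point between the two sides, the saddle point is early, and along the path the bonds change in one stage.

What does it cost to bend each partner into shape? For everything that follows, energies are given in free energy (harmonic, 1 M) at ωB97M-V/def2-TZVP//B3LYP-D3(BJ)/def2-SVP in the gas phase, unless something else is named, and a barrier is counted from the separated molecules. In the breakdown of the electronic barrier, the 16.0 kcal/mol of electronic energy to distort partner A, the 8.2 kcal/mol of electronic energy to distort partner B and the electronic interaction energy of -20.2 kcal/mol between them add up to the barrier of 4.0 kcal/mol in electronic energy above the separated molecules at B3LYP-D3(BJ)/def2-SVP in the gas phase.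

How high is the barrier itself? The calculation finds a barrier of 21.4 kcal/mol in free energy (harmonic, 1 M) above the separated molecules at ωB97M-V/def2-TZVP//B3LYP-D3(BJ)/def2-SVP in the gas phase. Set against that value, the blind forecast of 24.0 kcal/mol for the barrier in free energy (harmonic, 1 M) above the separated molecules at ωB97M-V/def2-TZVP//B3LYP-D3(BJ)/def2-SVP in the gas phase came out 2.6 kcal/mol too high.

Where does the step end? The isoxazolidine ring is reached with a reaction energy in free energy (harmonic, 1 M) between the separate, relaxed molecules of the two sides at ωB97M-V/def2-TZVP//B3LYP-D3(BJ)/def2-SVP in the gas phase that comes to -20.6 kcal/mol.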